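The forecaster had the two drawn structures, the list of bonds that change, and the method by which the answer was to be judged. It had no energy, no length and no bond order.

What do the structures show? The reactant `[H]/N=[C:1](/N)[CH2:2][C:4]1(N)C[NH:3]1` carries an amidine carbon, C1, on a methylene carbon, C2, and C2 hangs on C4, a ring carbon that bears an amino group. C4 shares a ring of three atoms with N3 and one further methylene carbon. In the product `[H]/N=[C:1](/N)[NH:3]C[C:4](N)=[CH2:2]` that ring is gone. N3-C1 forms, C1-C2 breaks and N3-C4 breaks, and C4-C2 rises to a double bond. The amidine group has moved from carbon to nitrogen.

How high would the barrier be? The forecaster reasoned that an exchange of single bonds among four centres should be costly. It expected three things to ease the cost: the opening of the small ring, the readiness of C1 to take up the lone pair of N3, and the amino group on C4, whose lone pair should steady positive character at C4. The forecaster concluded that the barrier should lie above a plain ring opening and below a bare shift of carbon.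

What would the saddle point look like? The forecaster pictured C1-C2 as strongly stretched there. It expected N3-C4 to be stretched less, since it judged that bond weaker from the start and thought the double bond would form late. The forecaster thought bond making and bond breaking would be equally advanced, so that the transition state should be central.

Now the computed geometry, in which the reacting atoms form a ring of four atoms. The bond from the amidine carbon to the methylene carbon starts with C1-C2 at 1.53 Å at the reactant end of the path, and the optimised saddle point has C1-C2 at 1.62 Å at the transition state. The forecast of 2.15 Å for C1-C2 came out 0.53 Å too long.

The ring bond comes next. It begins with N3-C4 at 1.48 Å at the reactant end of the path and is found with N3-C4 at 2.17 Å at the transition state. For this length, the forecast of 1.95 Å for N3-C4 came out 0.22 Å too short. The new bond stands with N3-C1 at 1.84 Å.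

How far has each bond come? For what follows, the bond orders are of Wiberg's kind, in the IAO basis and the charges are IAO charges, at B3LYP-D3(BJ)/def2-SVP. N3-C4 stands at 77% of its change in bond order at the transition state, and N3-C1 stands at 49% of its change in bond order. C1-C2 stands at 17% of its change in bond order. On average the three forming and breaking bonds stand at 48% of their change in bond order. On the place of the saddle point, the blind forecast that the transition state would be central holds: the transition state is central.

What remains is the height. A convention is needed: unless something else is named, an energy here is an electronic energy at ωB97M-V/def2-TZVP on geometries from B3LYP-D3(BJ)/def2-SVP in the gas phase, and a barrier is counted from the minimum at the reactant end of the path. The reaction itself has a -16.1 kcal/mol reaction energy in electronic energy between the minima at the two ends of the path at ωB97M-V/def2-TZVP//B3LYP-D3(BJ)/def2-SVP in the gas phase. Across the methods, the barrier in electronic energy above the minimum at the reactant end of the path in the gas phase, always with the saddle point and the minima on both sides as optimised at B3LYP-D3(BJ)/def2-SVP, comes to 58.9 kcal/mol at B3LYP-D3(BJ)/def2-SVP, 65.0 kcal/mol at M06-2X/def2-TZVP and 62.3 kcal/mol at ωB97M-V/def2-TZVP. As to the climb, the blind forecast of 44.0 kcal/mol for the barrier in electronic energy above the minimum at the reactant end of the path at ωB97M-V/def2-TZVP//B3LYP-D3(BJ)/def2-SVP in the gas phase came out 18.3 kcal/mol too low.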